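`C[C:7]#[N+:6][CH2-:9].C[C:5](C)=[CH:4]OC(F)(F)F`

Question: what does exchanging the group on C4, trifluoromethoxy for cyanomethyl, do to the barrier of this ring closure and to its transition state?

The trifluoromethoxy member is drawn as `C[C:7]#[N+:6][CH2-:9].C[C:5](C)=[CH:4]OC(F)(F)F>>C[C:7]1=[N:6][CH2:9][C:5](C)(C)[C@@H:4]1OC(F)(F)F`. The cyanomethyl member has the same first partner and takes `C[C:5](C)=[CH:4]CC#N` as the second. Two bonds form, C7-C4 and C9-C5. C5 carries two methyl groups, C7 carries a methyl group, and C9 is a methylene end. The varied group sits on C4, an atom that gains a bond. It is attached through its oxygen in the trifluoromethoxy member and through a methylene carbon bearing the cyano group in the cyanomethyl member.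

The forecaster reasoned that the dipole would carry its nucleophilic charge at C9 and that a low accepting orbital on the alkene would help it. The forecaster expected the cyano group to pull some density from the alkene across the methylene spacer. It expected the spacer to keep the group clear of the forming C7-C4 bond. The forecaster reasoned that the oxygen on C4 would donate a lone pair into the double bond and make the alkene less receptive. It argued that the trifluoromethoxy group would also stand in the way of the forming C7-C4 bond. The forecaster concluded that both effects would point the same way, with the lower barrier for the cyanomethyl member and a clear gap between the two.

The level is ωB97M-V/def2-TZVP//B3LYP-D3(BJ)/def2-SVP in the gas phase, the energies are given in electronic energy and a barrier is counted from the separated molecules, unless something else is named. On the order of the two barriers, the blind forecast that the cyanomethyl member would have the lower barrier holds: the barrier in electronic energy above the separated molecules at ωB97M-V/def2-TZVP//B3LYP-D3(BJ)/def2-SVP in the gas phase for the cyanomethyl member, 7.1 kcal/mol, is lower than that for the trifluoromethoxy member, 9.6 kcal/mol. The blind forecast of 2.5 kcal/mol for the gap by which the cyanomethyl member would lie below the other, both barriers taken in electronic energy above the separated molecules at ωB97M-V/def2-TZVP//B3LYP-D3(BJ)/def2-SVP in the gas phase, came out exactly right, which counts as a hit. In the calculation, the barrier in electronic energy above the separated molecules at ωB97M-V/def2-TZVP//B3LYP-D3(BJ)/def2-SVP in the gas phase of the trifluoromethoxy member lies 2.5 kcal/mol above that of the cyanomethyl member.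

The bond orders are of Wiberg's kind, in the IAO basis and the charges are IAO charges, at B3LYP-D3(BJ)/def2-SVP. The bond to ask about next is C7-C4, on the carbon that carries the varied group. C7-C4 at the transition state of the cyanomethyl member, 2.44 Å, is longer than that bond at the transition state of the trifluoromethoxy member, 2.35 Å. The other forming bond is C9-C5, on the carbon with the two methyl groups. C9-C5 at the transition state of the trifluoromethoxy member, 2.55 Å, is longer than that bond at the transition state of the cyanomethyl member, 2.44 Å. Read within each member, C9-C5 at the transition state of the trifluoromethoxy member, 2.55 Å, is longer than C7-C4, 2.35 Å, while C7-C4 at the transition state of the cyanomethyl member, 2.44 Å, and C9-C5, 2.44 Å, are about the same. At the transition state of the trifluoromethoxy member, C7-C4 and C9-C5 are about equally far along, and at the transition state of the cyanomethyl member, C9-C5 and C7-C4 are about equally far along. The transition state is early in both members.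

The two alkene carbons that gain bonds come next. The charge on C4 at the transition state of the cyanomethyl member, -0.18 e, is more negative than that at the transition state of the trifluoromethoxy member, -0.01 e, and the charge on C5 at the transition state of the cyanomethyl member, 0.00 e, and that at the transition state of the trifluoromethoxy member, -0.01 e, are about the same. At the end of the step, the reaction energy in electronic energy between the separate, relaxed molecules of the two sides at ωB97M-V/def2-TZVP//B3LYP-D3(BJ)/def2-SVP in the gas phase for the cyanomethyl member, -77.3 kcal/mol, and that for the trifluoromethoxy member, -76.8 kcal/mol, are about the same.

Which forming-bond distance goes along with the barrier in this pair?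

In this pair the lower barrier in electronic energy above the separated molecules at ωB97M-V/def2-TZVP//B3LYP-D3(BJ)/def2-SVP in the gas phase goes with the shorter C9-C5 distance at the transition state.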